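`COC(=O)C[C:8]#[N+:2][S-:6].C[C:7]#[C:4]C(F)(F)F>>COC(=O)C[c:8]1[n:2][s:6][c:7](C)[c:4]1C(F)(F)F`

`COC(OC)[C:8]#[N+:2][S-:6].C[C:7]#[C:4]C(F)(F)F>>COC(OC)[c:8]1[n:2][s:6][c:7](C)[c:4]1C(F)(F)F`

One class holds both reactions shown: taken from left to right as drawn, either one is a 1,3-dipolar cycloaddition of a nitrile sulfide to an alkyne.

The two reactions differ in the group on C8: in the (methoxycarbonyl)methyl member it is a methylene carbon carrying a methyl ester, in the dimethoxymethyl member a carbon carrying two methoxy groups and one hydrogen. On the left-hand side of each reaction stand two molecules. One is the nitrile sulfide, with C8 triply bonded to N2 and N2 bonded to S6, a formal positive charge on N2 and a formal negative charge on S6. The other is an alkyne, its triple bond joining C7, which carries a methyl group, to C4, which carries a trifluoromethyl group. On the right-hand side stands one molecule, built on a five-membered ring. Around the ring lie C8, N2, S6, C7 and C4. In both members the right-hand side has two bonds that the left-hand side has not, C8-C4 and S6-C7. No bond between the labelled atoms is gone; C8-N2 and C4-C7 are drawn triple on the left-hand side and as ring bonds on the right-hand side, and the formal charges are absent there. The changed group sits directly on C8, one of the atoms whose bonds change: on the nitrile carbon on the left-hand side, on the ring carbon between N2 and C4 on the right-hand side.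

Either member's reaction energy is a difference between the separate, relaxed molecules of the two sides: right-hand side less left-hand side; neither the kind of energy nor the medium changes: each number is an electronic reaction energy in the gas phase; the same structures, those optimised at B3LYP-D3(BJ)/def2-SVP, are used at both levels; two reaction energies within 1.0 kcal/mol of each other are too close to call; otherwise the more negative one is named as the lower.

For the reaction energy at B3LYP-D3(BJ)/def2-SVP the calculation returns -86.3 kcal/mol for the (methoxycarbonyl)methyl member and -85.6 kcal/mol for the dimethoxymethyl member: too close to call, the difference being 0.7 kcal/mol.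

Taken at B3LYP-D3(BJ)/def2-TZVP, the reaction energy is -81.2 kcal/mol in the (methoxycarbonyl)methyl member's case and -80.1 kcal/mol in the dimethoxymethyl member's: the (methoxycarbonyl)methyl member is lower in reaction energy by 1.1 kcal/mol.

Run the dimethoxymethyl member's reaction forwards and the (methoxycarbonyl)methyl member's backwards, on paper: the energy of that exchange is the dimethoxymethyl member's reaction energy less the (methoxycarbonyl)methyl member's.

The shifts from B3LYP-D3(BJ)/def2-SVP to B3LYP-D3(BJ)/def2-TZVP are +5.1 kcal/mol (the (methoxycarbonyl)methyl member) and +5.5 kcal/mol (the dimethoxymethyl member); the difference between the two changes by 0.4 kcal/mol, from +0.7 kcal/mol to +1.1 kcal/mol.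

For 363 counted pairs from 281 reactions of the class, the median shift of a reaction energy is 2.7 kcal/mol in size, the median change of a difference 0.3 kcal/mol; eight in ten differences change by 0.7 kcal/mol or less; a lower member is named at B3LYP-D3(BJ)/def2-SVP in 186 pairs; at B3LYP-D3(BJ)/def2-TZVP that member stays lower in 179, gives way in none, and the call is too close in 7; this pair is one of the pairs counted for the class.

Looking ahead to the next pair of this class, estimate the difference at B3LYP-D3(BJ)/def2-TZVP by the one at B3LYP-D3(BJ)/def2-SVP; eight times out of ten the two lie within 0.7 kcal/mol; the ranking is kept in 179 of 186 ranked pairs; a difference changes by 0.3 kcal/mol in the median, a reaction energy on its own shifts by 2.7 kcal/mol: at least twice as much; agreement between the two settings is counted; the accuracy of either level is a separate matter.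

The rule, applied to this pair, misses by 0.4 kcal/mol, within the 0.7 kcal/mol allowed; at B3LYP-D3(BJ)/def2-SVP no lower member can be named, while at B3LYP-D3(BJ)/def2-TZVP the (methoxycarbonyl)methyl member lies lower.

How often such an estimate holds was counted on some computed cases of the class; for further cases it may hold less often.

On the same geometries the more reliable ωB97M-V/def2-TZVP gives reaction energies of -91.7 kcal/mol for the (methoxycarbonyl)methyl member and -90.9 kcal/mol for the dimethoxymethyl member.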